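`Fc1c(F)c(F)c([C:2](=[CH2:5])[N-:3][N+:9]#[C:6]c2ccccc2)c(F)c1F`

A pentafluorophenyl ring sits on C2 and a phenyl ring on C6 in the step as drawn: `Fc1c(F)c(F)c([C:2](=[CH2:5])[N-:3][N+:9]#[C:6]c2ccccc2)c(F)c1F>>Fc1c(F)c(F)c([C:2]2=[N:3][N:9]=[C:6](c3ccccc3)[CH2:5]2)c(F)c1F`. The step drawn here, read from left to right, is a 1,5-electrocyclisation of an N-vinyl nitrile imine.

What is the reactant? It is an open chain of five atoms, C5, C2, N3, N9 and C6, with an aryl ring on each of the two carbons C2 and C6. C5 is a terminal methylene carbon: it carries two hydrogens and a double bond to C2. C2 also carries the pentafluorophenyl ring, whose five ring positions beside the point of attachment and beyond it all bear fluorine, and a single bond to N3. N3 bears the formal negative charge and N9, its neighbour, the formal positive charge. N9 is triple-bonded to C6, and the phenyl ring on C6 bears hydrogens alone.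

Where does the chain close? Its two ends are C5 and C6, and these are the atoms that meet. C6-C5 forms, and it is the one new bond of the step. No bond breaks as drawn.

Which bonds change their order? N3-C2 rises to a double bond. C2-C5 drops to a single bond. C6-N9 drops to a double bond.

What is new in the product? It holds a five-membered ring, built from three carbons and two nitrogens, and it carries no formal charges. C2 now bears the pentafluorophenyl ring and a double bond to N3; C6 bears the phenyl ring and a double bond to N9; C5 keeps its two hydrogens as a ring methylene.

Both barriers count from the reactant at its lowest located minimum, at B3LYP-D3(BJ)/def2-SVP in the gas phase, with geometries and harmonic frequencies of that level; in this class one molecule passes through the saddle point. The energy that vibrations keep at absolute zero, the zero-point energy, differs between starting point and saddle point: that difference is added. In electronic energy 17.7 kcal/mol, with zero-point energy 17.1 kcal/mol: this reaction's correction comes to -0.6 kcal/mol. 99 reactions counted for the class: a median correction of -0.7 kcal/mol, four in five between -0.8 kcal/mol and -0.5 kcal/mol. Among these reactions a correction of -0.7 kcal/mol brought the electronic barrier to the one with zero-point energy, within a margin of 0.2 kcal/mol, in at least four cases in five. For this reaction the median correction gives 17.0 kcal/mol, the computed barrier 17.1 kcal/mol: a gap of 0.1 kcal/mol, inside the margin.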